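Bonds to make and break, by atom label, straight from the drawn reaction: `CC(=O)[C:9]#[N+:8][O-:1].C1CC1[C:4]#[CH:2]>>CC(=O)[c:9]1[n:8][o:1][c:4](C2CC2)[cH:2]1`. The step drawn here, read from left to right, is a 1,3-dipolar cycloaddition of a nitrile oxide to an alkyne. Two bonds form, C9-C2 and O1-C4, and no bond breaks as drawn. In the nitrile oxide, C9 is triple-bonded to N8, and N8 is singly bonded to O1, with a formal plus charge on N8 and a formal minus charge on O1. C9 also carries an acetyl group. The alkyne is terminal: C2 is the end carbon and bears the hydrogen, while C4 bears the cyclopropyl group. The new bonds pair the acetyl-bearing C9 with the hydrogen-bearing C2, and O1 with the cyclopropyl-bearing C4. At the saddle point the reacting atoms form a ring of five atoms. The product is an isoxazole, a neutral five-membered ring that runs O1, N8, C9, C2, C4 and back to O1, with no formal charges left. C9-N8 and C2-C4, each drawn triple in its reactant, are ring bonds of the product, and C2 stands between C9 and C4. A solvent model enters by single points alone, on the geometries optimised in the gas phase; one level serves throughout, B3LYP-D3(BJ)/def2-SVP, and the energies are electronic; a barrier is counted from the separated molecules. For this step a barrier of 4.7 kcal/mol in the gas phase stands beside one of 5.9 kcal/mol in a conductor-like polarizable continuum model of toluene; the shift with the change of medium is +1.2 kcal/mol. In the class as counted, 285 steps, this change of medium moves the barrier by +1.1 kcal/mol in the median; +0.6 kcal/mol to +1.6 kcal/mol covers eight of ten steps; this step, itself counted, lies within that span. If a further step of this class is in question, the barrier in the gas phase plus 1.1 kcal/mol serves as the estimate of the one in the conductor-like model of toluene, plus or minus 0.5 kcal/mol, the span's greatest distance from the median; the margin speaks of the shift alone and leaves open whether the continuum model is right. This step's barrier by the rule is 4.7 kcal/mol plus 1.1 kcal/mol, which is 5.8 kcal/mol; the calculation in the conductor-like model of toluene gives 5.9 kcal/mol, so that 0.1 kcal/mol lies between the two, inside the margin; had nothing been added, 1.2 kcal/mol would lie between the two.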